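Student: How high does the barrier come out when the furan `Nc1ccoc1N` closes across its ring to `NC1=CC2OC12N`, and how far off was a forecast made from the structures alone?

Tutor: Let us begin where the forecaster began, with nothing but the two drawings. The forecaster reasoned that the two carbons next to the ring oxygen would join across the five-membered ring. It pictured the result as a three-membered ring containing oxygen fused to a four-membered carbon ring. The drawings show just that. In `N[c:8]1o[cH:2][cH:9][c:7]1N` the atoms C8 and C2 both sit on the oxygen, and in `N[C:8]12O[CH:2]1[CH:9]=[C:7]2N` the bond C8-C2 forms while no drawn bond breaks. C8 carries one amino group and C7 carries the other.

The forecaster thought that giving up the delocalization of the starting ring should be costly, and that building two small rings on a shared edge should add to the cost. It reasoned that the amino group on C8 and the neighbouring oxygen could steady positive character developing on C8. It thought that the amino group on C7 would weaken the delocalization of the starting ring. The forecaster concluded that the barrier would still be very high. The forecaster judged the step to be strongly uphill, and it inferred that the transition state should look like the product. The forecaster expected C8-C2 at the saddle point to be closer to its final length than to its starting separation, and it guessed a late transition state.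

Now to the calculation, geometry to begin with. As for the course of the path, the path runs in one stage. At the saddle point the calculation gives C8-C2 at 1.96 Å at the transition state, and at the far side it gives C8-C2 at 1.46 Å at the product end of the path. A word on terms: by bond order is meant the Wiberg bond order in the IAO basis, by charge the IAO charge, at B3LYP-D3(BJ)/def2-SVP. The calculation finds C8-C2 with a bond order of 0.40 at the transition state, and C8-C2 stands at 36% of its change in bond order. Around the carbon ring it gives C8-C7 with a bond order of 0.93, C7-C9 with a bond order of 1.74 and C2-C9 with a bond order of 1.03. The charges speak to the two joining carbons. C8 goes from a charge of 0.27 e on C8 at the reactant end of the path to a charge of 0.41 e on C8 at the transition state. C2 goes from a charge of -0.02 e on C2 at the reactant end of the path to a charge of -0.26 e on C2 at the transition state.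

Then the energies, with their convention: what follows is electronic energy at ωB97M-V/def2-TZVP on geometries from B3LYP-D3(BJ)/def2-SVP in the gas phase wherever nothing else is named, with each barrier counted from the minimum at the reactant end of the path. The calculation gives an 88.7 kcal/mol barrier in electronic energy above the minimum at the reactant end of the path at ωB97M-V/def2-TZVP//B3LYP-D3(BJ)/def2-SVP in the gas phase. For the step as a whole it gives a reaction energy of 57.2 kcal/mol in electronic energy between the minima at the two ends of the path at ωB97M-V/def2-TZVP//B3LYP-D3(BJ)/def2-SVP in the gas phase.

That leaves the verdicts, item by item. On the length of the new bond: the blind forecast of 1.95 Å for C8-C2 at the transition state came out 0.01 Å too short, which counts as a hit. On the place of the saddle point along the path: the blind forecast that the transition state would be late does not hold: the saddle point is early. On the height of the climb: the blind forecast of 57.0 kcal/mol for the barrier in electronic energy above the minimum at the reactant end of the path at ωB97M-V/def2-TZVP//B3LYP-D3(BJ)/def2-SVP in the gas phase came out 31.7 kcal/mol too low.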